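Note to self on this ketene step. The forecaster could see the two structures, the bonds that change, the level and the medium. It could see no number from the calculation, neither energy nor length nor bond order.

The step drawn here, read from left to right, is a [2+2] cycloaddition of two ketenes to a 4-alkylidene beta-lactone (the diketene type).

Partner A is `C[C:3](Cl)=[C:7]=O`, which bears C3 and C7, and partner B is `[O:8]=[C:4]=CBr`, which bears C4 and O8. In partner A, C3 is the terminal carbon of the ketene and carries the methyl group and the chlorine, while C7 is the central carbon. In partner B, C4 is the central carbon with O8 on it, and the terminal carbon next to C4 carries the bromine. Two bonds form, C3-C4 and C7-O8. The drawn product holds a four-membered ring. C3 keeps its methyl group and its chlorine and becomes a ring carbon with four single bonds. C7 ends as the ring carbonyl carbon, joined to O8 and keeping its own oxygen. C4 ends in the ring too, joined to C3 and O8, with a double bond to the bromine-bearing carbon outside the ring. The C3-C7 and C4-O8 double bonds each drop to a single bond in the drawn product.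

The forecaster reasoned that the terminal carbon of one ketene would attack the central carbon of the other. It reasoned that the methyl group would raise the nucleophilicity of C3. The forecaster expected the bromine to pull density out of the cumulated system and leave C4 strongly electrophilic. C3-C4 should then lead clearly at the transition state. The forecaster pictured O8 swinging in to close the ring. C7-O8 was expected to lag considerably and stay long, since O8 would only be starting to bend toward C7.

For the energy, the forecaster reasoned that both ketenes would have to bend and that building a four-membered ring would carry a real price. It argued that the substituents would polarise the partners and lower that price. The forecaster judged that the barrier would sit somewhat below the one for bare ketene. The forecaster reasoned that one bond far on and the other far from done would put the transition state in the middle of the path. It expected neither an early nor a late transition state.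

Now the calculation, beginning with the geometry. Take C3-C4. The optimised structure has C3-C4 measuring 1.94 Å at the transition state and C3-C4 measuring 1.51 Å at the product end of the path. The blind forecast of 2.00 Å for C3-C4 at the transition state came out 0.06 Å too long, which counts as a hit.

Now C7-O8, which closes the ring. Here the computed path has C7-O8 measuring 2.35 Å and C7-O8 measuring 1.39 Å at the product end of the path. The blind forecast of 2.45 Å for C7-O8 at the transition state came out 0.10 Å too long, which counts as a hit.

Geometry done, on to the energy. What follows is electronic energy at ωB97M-V/def2-TZVP on geometries from B3LYP-D3(BJ)/def2-SVP in the gas phase wherever nothing else is named, with each barrier counted from the separated molecules. The cost of reaching the saddle point splits by partner. The electronic distortion energy of partner B at B3LYP-D3(BJ)/def2-SVP in the gas phase, 20.8 kcal/mol, is larger than that of partner A, 12.4 kcal/mol. The whole balance is worth keeping in these notes. The 12.4 kcal/mol of electronic energy to distort partner A, the 20.8 kcal/mol of electronic energy to distort partner B and the electronic interaction energy of -17.3 kcal/mol between them add up to the barrier of 15.9 kcal/mol in electronic energy above the separated molecules at B3LYP-D3(BJ)/def2-SVP in the gas phase. The figure to remember is a barrier of 18.4 kcal/mol in electronic energy above the separated molecules at ωB97M-V/def2-TZVP//B3LYP-D3(BJ)/def2-SVP in the gas phase. The blind forecast of 28.0 kcal/mol for the barrier in electronic energy above the separated molecules at ωB97M-V/def2-TZVP//B3LYP-D3(BJ)/def2-SVP in the gas phase came out 9.6 kcal/mol too high. For the step as a whole the calculation gives a reaction energy of -38.1 kcal/mol in electronic energy between the separate, relaxed molecules of the two sides at ωB97M-V/def2-TZVP//B3LYP-D3(BJ)/def2-SVP in the gas phase.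

Last question: how far along the path does the saddle point sit? By bond order is meant the Wiberg bond order in the IAO basis, by charge the IAO charge, at B3LYP-D3(BJ)/def2-SVP. The two bonds that form stand at a bond order of 0.45 for C3-C4 at the transition state and a bond order of 0.11 for C7-O8. The two cumulated double bonds are at a bond order of 1.28 for C3-C7 and a bond order of 1.59 for C4-O8. C3-C4 has made 46% of its change in bond order, and C7-O8 has made 11% of its change in bond order. On average the two forming bonds stand at 28% of their change in bond order, with a synchronicity of 0.39 at the transition state. Along the path the bonds change in one stage. The blind forecast that the transition state would be central does not hold: this is an early transition state.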